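In the reaction `C/[CH:4]=[CH:1]/[CH2:8][O:5]/[CH:3]=[CH:9]\c1cccc(Cl)c1>>C[C@H:4]([CH:1]=[CH2:8])[C@@H:9](c1cccc(Cl)c1)[CH:3]=[O:5]`, a methyl group sits on C4 and a chlorophenyl group on C9. O5 stands between C8 and C3, and C8 is a methylene carbon. In the product C4 and C9 are joined, each with its group, C3 is an aldehyde carbon, and C1 and C8 make up a vinyl group.

Which bonds must change to get there? C9-C4 forms and O5-C8 breaks. C3-O5 and C8-C1 each rise to a double bond, while C9-C3 and C1-C4 each drop to a single bond. The step drawn here, read from left to right, is a Claisen-type [3,3]-sigmatropic rearrangement of an allyl vinyl or allyl aryl ether, sulfide or amine.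

Where was the saddle point found? It and the minima on both sides were optimised at B3LYP-D3(BJ)/def2-SVP, and every other level in this account is a single point on those geometries. At the saddle point the reacting atoms form a ring of six atoms, in a chair shape.

How high is the barrier on the level of the geometries? Energies are given in electronic energy at B3LYP-D3(BJ)/def2-SVP in the gas phase and a barrier is counted from the reactant at its lowest located minimum, unless something else is named. The step has a 23.5 kcal/mol barrier at B3LYP-D3(BJ)/def2-SVP in the gas phase, in electronic energy, above the reactant at its lowest located minimum.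

What do the single points give for this saddle point? The first of them gives a 29.5 kcal/mol barrier at B3LYP/6-31G(d)//B3LYP-D3(BJ)/def2-SVP in the gas phase, in electronic energy, above the reactant at its lowest located minimum. The second gives a 29.9 kcal/mol barrier at M06-2X/6-311+G(d,p)//B3LYP-D3(BJ)/def2-SVP in the gas phase, in electronic energy, above the reactant at its lowest located minimum. Third comes a 31.4 kcal/mol barrier at M06-2X/def2-TZVP//B3LYP-D3(BJ)/def2-SVP in the gas phase, in electronic energy, above the reactant at its lowest located minimum. The fourth gives a 28.6 kcal/mol barrier at ωB97X-D/6-311+G(d,p)//B3LYP-D3(BJ)/def2-SVP in the gas phase, in electronic energy, above the reactant at its lowest located minimum. The fifth gives a 30.9 kcal/mol barrier at ωB97X-D/def2-SVP//B3LYP-D3(BJ)/def2-SVP in the gas phase, in electronic energy, above the reactant at its lowest located minimum.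

What separates the reactant from the product in energy? The two optimised minima have a -9.6 kcal/mol reaction energy at B3LYP-D3(BJ)/def2-SVP in the gas phase, in electronic energy, between the reactant and the product, each at its lowest located minimum. From the first single point comes a -5.6 kcal/mol reaction energy at B3LYP/6-31G(d)//B3LYP-D3(BJ)/def2-SVP in the gas phase, in electronic energy, between the reactant and the product, each at its lowest located minimum. The second gives a -12.0 kcal/mol reaction energy at M06-2X/6-311+G(d,p)//B3LYP-D3(BJ)/def2-SVP in the gas phase, in electronic energy, between the reactant and the product, each at its lowest located minimum. The third gives a -10.0 kcal/mol reaction energy at M06-2X/def2-TZVP//B3LYP-D3(BJ)/def2-SVP in the gas phase, in electronic energy, between the reactant and the product, each at its lowest located minimum. Fourth comes a -14.2 kcal/mol reaction energy at ωB97X-D/6-311+G(d,p)//B3LYP-D3(BJ)/def2-SVP in the gas phase, in electronic energy, between the reactant and the product, each at its lowest located minimum. The fifth gives a -12.7 kcal/mol reaction energy at ωB97X-D/def2-SVP//B3LYP-D3(BJ)/def2-SVP in the gas phase, in electronic energy, between the reactant and the product, each at its lowest located minimum.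

How far does each single-point barrier stand from the barrier on the level of the geometries? For the first single point, from B3LYP-D3(BJ)/def2-SVP to B3LYP/6-31G(d)//B3LYP-D3(BJ)/def2-SVP the barrier, counted from the reactant at its lowest located minimum, rises by 6.0 kcal/mol; both barriers are in electronic energy in the gas phase. For the second, from B3LYP-D3(BJ)/def2-SVP to M06-2X/6-311+G(d,p)//B3LYP-D3(BJ)/def2-SVP the barrier, counted from the reactant at its lowest located minimum, rises by 6.4 kcal/mol; both barriers are in electronic energy in the gas phase. For the third, from B3LYP-D3(BJ)/def2-SVP to M06-2X/def2-TZVP//B3LYP-D3(BJ)/def2-SVP the barrier, counted from the reactant at its lowest located minimum, rises by 7.9 kcal/mol; both barriers are in electronic energy in the gas phase. For the fourth, from B3LYP-D3(BJ)/def2-SVP to ωB97X-D/6-311+G(d,p)//B3LYP-D3(BJ)/def2-SVP the barrier, counted from the reactant at its lowest located minimum, rises by 5.1 kcal/mol; both barriers are in electronic energy in the gas phase. For the fifth, from B3LYP-D3(BJ)/def2-SVP to ωB97X-D/def2-SVP//B3LYP-D3(BJ)/def2-SVP the barrier, counted from the reactant at its lowest located minimum, rises by 7.4 kcal/mol; both barriers are in electronic energy in the gas phase.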